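`[CH:4]#[N+:6][NH-:5].C[C:3]#[C:2]CO`

Look at the ring of five reacting atoms at the saddle point: C4, N6, N5, C3 and C2. The reaction as drawn is `[CH:4]#[N+:6][NH-:5].C[C:3]#[C:2]CO>>C[c:3]1[nH:5][n:6][cH:4][c:2]1CO`. What do you have in the first partner? Take `[CH:4]#[N+:6][NH-:5]` atom by atom. C4 carries one hydrogen and a triple bond to N6. N6 bears the formal positive charge and a single bond to N5. N5 carries one hydrogen and the formal negative charge. You are looking at a chain of three atoms, and its two ends are C4 and N5.

And the second partner? `C[C:3]#[C:2]CO` is an alkyne with four carbons. C3 bears the methyl group, C2 bears the hydroxymethyl group, and C2-C3 is the triple bond between them. Where does each end of the chain go? Read the labels on the product side: C4 is bonded to C2, and N5 is bonded to C3. C4-C2 forms and N5-C3 forms, so two new bonds close a ring. No bond breaks, and the hydrogens on C4 and N5 stay on those atoms.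

What comes out? The product `C[c:3]1[nH:5][n:6][cH:4][c:2]1CO` is a five-membered ring with two adjacent nitrogens, a pyrazole. Walk around it and you meet C3, N5, N6, C4 and C2. The methyl group on C3 now stands next to N5, and the hydroxymethyl group on C2 stands next to C4. The oxygen and the methyl carbon carry no label, and each group stays on the carbon that held it in the alkyne. The formal charges on N5 and N6 are gone, and the product as drawn is neutral.

How high is the saddle point on the way to this ring? No structure was relaxed in a solvent: each number there rests on single points at the gas-phase geometries and is set against the gas phase; energies are electronic, at B3LYP-D3(BJ)/def2-SVP, the barrier counted from the complex of the two partners; 0.5 kcal/mol or less counts as about the same. For this ring closure the calculation gives a barrier of 15.9 kcal/mol in the gas phase. For acetonitrile, the conductor-like model leaves the barrier unchanged to the tenth of a kcal/mol; SMD leaves it unchanged to the tenth of a kcal/mol: both count as about the same as in the gas phase. For toluene, the conductor-like model leaves the barrier unchanged to the tenth of a kcal/mol; SMD raises it by 0.2 kcal/mol: both count as about the same as in the gas phase. In the conductor-like model the barrier comes out about the same in acetonitrile and in toluene: 0.0 kcal/mol apart. The charges are IAO charges. The labelled atoms are C2 and C3, the alkyne carbons, and C4, N6 and N5, the chain of the first partner; at them C4-C2 and N5-C3 form, while C2-C3, C4-N6 and N6-N5 lose bond order. At the transition state the labelled atoms bear 0.19 e less charge, signs aside, than at the reactant end of the path. Take 100 steps computed alike whose labelled atoms bear over 0.10 e less charge, signs aside, at the transition state: acetonitrile in the conductor-like model lowers the barrier in 31 of them, leaves it about the same in 36 and raises it in 33; this step is among the 36 with about the same barrier; in SMD acetonitrile leaves this step's barrier about the same.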